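In `Nc1c[n:6][cH:4]o1>>Nc1c[nH:6][c-:4][o+]1`, N6-H4 has to form and C4-H4 has to break: what barrier does a step like that carry, and what do I allow for on the next one of its kind?

In this step a hydrogen-nitrogen bond forms and a carbon-hydrogen bond breaks; the steps of its class, steps that start from one molecule, taken from two public data sets and computed anew, all share this pattern of bonds between the same elements. For the class it counts which bonds change and which of them share an atom, nothing else in the molecule; no member has more than 9 non-hydrogen atoms.

Let us read the reactant from the drawing. It is an oxazole: a five-membered ring of three carbons, one nitrogen and one oxygen, with an amino group on the ring carbon that is bonded to the oxygen. From that carbon the ring runs through a carbon bearing one hydrogen, then N6, then C4, and back through the oxygen. The reactant carries no formal charges. N6 bears no hydrogen, and H4 is the one hydrogen on C4. N6 and C4 are bonded to each other, so H4 shifts from one ring atom to its neighbour. Apart from each other, N6 has as its neighbour the ring carbon with one hydrogen, and C4 has the ring oxygen. In the product, N6 bears the former H4, C4 bears no hydrogen and a formal negative charge, and the ring oxygen carries a formal positive charge, on the atom bonded to C4.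

On geometries from B3LYP-D3(BJ)/def2-SVP throughout: electronic energies in the gas phase, with barriers from the minimum at the reactant end of the path. The barrier of this step: 69.6 kcal/mol at M06-2X/def2-TZVP; 68.3 kcal/mol at ωB97M-V/def2-TZVP; the move, -1.3 kcal/mol. Eight of ten of the 223 steps of its class computed alike show a move between -2.5 kcal/mol and 0.0 kcal/mol, with a median of -1.2 kcal/mol: this step lies inside that span. The class's median move, -1.2 kcal/mol, is smaller than the allowance, so it is the allowance that counts; for a next step computed alike expect the barrier at ωB97M-V/def2-TZVP within 1.3 kcal/mol of its barrier at M06-2X/def2-TZVP plus the class's median: in the class itself that held for eight of ten or more of the steps. Left as it stands, this step's 69.6 kcal/mol at M06-2X/def2-TZVP lies 1.3 kcal/mol from its barrier at ωB97M-V/def2-TZVP; the sum with the median, 68.4 kcal/mol, is 0.1 kcal/mol off, within the allowance. The 223 steps counted include this step.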